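Start with what sits on the reacting atoms. The three-atom partner `[CH:9]#[N+:7][NH-:4]` is a chain of C9, N7 and N4. C9 carries one hydrogen and is drawn with a triple bond to N7, which bears the formal positive charge. N4 at the other end carries one hydrogen and the formal negative charge. The alkyne `CS[C:3]#[C:2]C` has different groups at its two ends: a methylthio group on C3 and a methyl group on C2. The product `CS[c:3]1[cH:9][n:7][nH:4][c:2]1C` is a five-membered ring with two neighbouring nitrogens, and it keeps each of these groups where it was: sulfur on C3, methyl on C2, a hydrogen each on C9 and N4.

Comparing the two sides of `[CH:9]#[N+:7][NH-:4].CS[C:3]#[C:2]C>>CS[c:3]1[cH:9][n:7][nH:4][c:2]1C` shows what has to happen. C9-C3 forms and N4-C2 forms, which ties each end of the chain to one alkyne carbon. In the drawing, the triple bonds between C9 and N7 and between C3 and C2 give way to ring bonds. At the transition state the reacting atoms form a ring of five atoms.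

That leaves several things open. Does the ring close in one go, or is there a stop on the way? Where along the bond changes does the top of the hill lie? Has one of the two new bonds come further than the other there? And how high is the hill?

Two conventions come in here: the bond orders are of Wiberg's kind, in the IAO basis, and what follows is electronic energy at B3LYP-D3(BJ)/def2-SVP in the gas phase wherever nothing else is named, with each barrier counted from the complex of the two partners.

The place to begin is the reactant end, looking at the two gaps that have to close, from C9 to the sulfur-bearing carbon and from N4 to the methyl-bearing carbon. In the calculation, at 2% of the stretch of the path in which the bonds change the electronic energy at B3LYP-D3(BJ)/def2-SVP in the gas phase is 9.6 kcal/mol above the complex of the two partners, with C9-C3 at 2.60 Å (bond order 0.07), N4-C2 at 2.60 Å (0.08).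

Next comes the top of the path. On its location, the transition state comes at 21% of the stretch of the path in which the bonds change, and judged by how far the bond changes have come, the transition state is early. The climb comes out as a barrier of 12.6 kcal/mol in electronic energy above the complex of the two partners at B3LYP-D3(BJ)/def2-SVP in the gas phase. A single-point energy on the same geometry gives a barrier of 13.7 kcal/mol in electronic energy above the complex of the two partners at ωB97M-V/def2-TZVP//B3LYP-D3(BJ)/def2-SVP in the gas phase.

How do the two new bonds compare at the top? By the computed bond orders, C9-C3 and N4-C2 are about equally far along at the transition state. As for a stop on the way, the path runs in one stage.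

Beyond the top, the thing to look at is again the pair of closing gaps, now at a point further toward the product, along with the energy measured against the starting complex. The computed path shows that at 49% of the stretch of the path in which the bonds change the electronic energy at B3LYP-D3(BJ)/def2-SVP in the gas phase is 4.0 kcal/mol below the complex of the two partners, with C9-C3 at 1.94 Å (bond order 0.68), N4-C2 at 2.09 Å (0.57).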